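You have two bonds to make in `CO[c:3]1[cH:8][cH:5]o[cH:4]1.COC(=O)[CH:1]=[O:7]>>COC(=O)[C@@H:1]1[C@@H:4]2O[C@@H:5]([CH:8]=[C:3]2OC)[O:7]1`: C4-C1 and C5-O7. Four others change their order: C3-C8 rises to a double bond, while C4-C3, C8-C5 and C1-O7 each drop to a single bond. The step drawn here, read from left to right, is a hetero-Diels-Alder reaction of a diene with a heterodienophile. Which molecule is the diene? It is `CO[c:3]1[cH:8][cH:5]o[cH:4]1`, a furan: a ring of five atoms, four carbons and one oxygen. Walk round that ring and you meet C3, C8, C5, the ring oxygen and C4, and then C3 again. The two ends of the diene are C4 and C5, and both are bonded to the ring oxygen. C3 carries a methoxy group, while C4, C5 and C8 each carry one hydrogen. And the partner? It is `COC(=O)[CH:1]=[O:7]`, the methyl ester of glyoxylic acid. Its reacting double bond is the aldehyde carbonyl C1-O7: C1 bears one hydrogen and the ester group, and O7 bears no other substituent. The carbonyl of the ester group stands unchanged on both sides of the arrow. Which end of the partner goes where? The new bond C4-C1 joins C1 to the diene end beside the methoxy-bearing carbon, and the new bond C5-O7 joins O7 to the diene end beside C8. What is new in `COC(=O)[C@@H:1]1[C@@H:4]2O[C@@H:5]([CH:8]=[C:3]2OC)[O:7]1`? C1 and O7 now span C4 and C5 as a two-atom bridge, and the ring oxygen remains as a second bridge between the same two carbons, so the product is bicyclic. C5 now bears two oxygens, the ring oxygen and O7, and the methoxy group remains on C3, at the double bond C3-C8. Counted from the separated molecules: electronic energies, gas phase, geometries from B3LYP-D3(BJ)/def2-SVP throughout. The path computed for this step runs through the exo saddle point. 19.3 kcal/mol at B3LYP/def2-SVP, 12.5 kcal/mol at B3LYP-D3(BJ)/def2-SVP: this step's barrier moves by -6.8 kcal/mol between the two. The class's own record, 638 steps computed alike: a median move of -7.2 kcal/mol, eight of ten from -8.9 kcal/mol to -6.0 kcal/mol: this step lies inside that span. In eight of ten or more of these steps the class's median, added to the barrier at B3LYP/def2-SVP, gave the barrier at B3LYP-D3(BJ)/def2-SVP to within 1.7 kcal/mol: on a next step of the class computed alike allow for that much. For this step too the sum came within the allowance: 12.1 kcal/mol, 0.4 kcal/mol from its barrier at B3LYP-D3(BJ)/def2-SVP.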